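`C[Si](C)(C)[N:2]=[N+:1]=[N-:7].C[C:5](C)=[CH2:8]>>C[Si](C)(C)[N:2]1[N:1]=[N:7][CH2:8][C:5]1(C)C`

`C[Si](C)(C)[N:2]=[N+:1]=[N-:7].C[C:5](C#N)=[CH2:8]>>C[Si](C)(C)[N:2]1[N:1]=[N:7][CH2:8][C@@:5]1(C)C#N`

One class holds both reactions shown: taken from left to right as drawn, either one is a 1,3-dipolar cycloaddition of an azide to an alkene.

Same in both reactions: the azide, with its trimethylsilyl group on N2 and the nitrogen chain N2, N1, N7, the formal positive charge on N1 and the formal negative charge on N7; and an alkene whose methylene end C8 is double-bonded to C5, with one methyl group on C5. The left-hand side of the methyl member and of the cyano member is two molecules each, azide and alkene. The right-hand side of each is one molecule, a five-membered ring of N2, N1, N7, C8 and C5. Two bonds form, N2-C5 and N7-C8, and the right-hand side has them where the left-hand side has none. N2-N1 drops to a single bond, C5-C8 drops to a single bond, and the formal charges on N1 and N7 are gone. The one group that changes between the members is the remaining substituent on C5: a methyl group in the methyl member, a cyano group in the cyano member. On the left-hand side it stands on C5, an alkene carbon and an atom whose bonds change. On the right-hand side it stands on that same atom, now a ring carbon bonded to N2 and C8.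

Which member has the lower, that is the more negative, reaction energy is said only for differences above 1.0 kcal/mol; structures are not part of the comparison: reactants and products are those of B3LYP-D3(BJ)/def2-SVP, and so are the harmonic frequencies; the four reaction energies are computed at B3LYP-D3(BJ)/def2-SVP for the gas phase; one definition serves both members: right-hand side less left-hand side, taken between the separate, relaxed molecules of the two sides; the conditions behind a free energy are an ideal gas at 1 atm for each molecule, and 298.15 K; two molecules end as one in both reactions: translation and rotation are given up for vibration, a loss of entropy that the free energy counts and the electronic energy does not.

In electronic energy, -20.4 kcal/mol is computed as the reaction energy of the methyl member, -17.9 kcal/mol as that of the cyano member; the methyl member's reaction energy is the lower of the two, by 2.5 kcal/mol.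

The methyl member's reaction energy in free energy amounts to -2.4 kcal/mol, the cyano member's to -0.1 kcal/mol; the two differ by 2.3 kcal/mol, with the methyl member the lower.

The difference, the cyano member's reaction energy less the methyl member's, is what a formal exchange would cost or give: the cyano member's reaction forwards together with the methyl member's backwards.

The step from electronic energy to free energy changes the reaction energy of the methyl member by +18.0 kcal/mol and that of the cyano member by +17.8 kcal/mol: the difference goes from +2.5 kcal/mol to +2.3 kcal/mol, a change of 0.2 kcal/mol.

From 505 reactions of this class 490 pairs were formed and counted: a pair's difference changes by a median of 0.4 kcal/mol, against 17.6 kcal/mol for a reaction energy alone, both as sizes; in eight pairs out of ten the change is 0.7 kcal/mol or less; a lower member is named in electronic energy in 350 pairs; in free energy that member stays lower in 320, gives way in 1, and the call is too close in 29; this pair was itself counted.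

On a further pair from this class, take the difference in free energy to be its value in electronic energy: within 0.7 kcal/mol of that value eight times out of ten; the ranking is kept in 320 of 350 ranked pairs; the 0.4 kcal/mol of a difference compares with 17.6 kcal/mol for a reaction energy on its own: at least double; the 0.7 kcal/mol reflects how the differences scatter, not how accurate the harmonic treatment is.

The rule, applied to this pair, misses by 0.2 kcal/mol, within the 0.7 kcal/mol allowed; the ranking is the same both times: the methyl member lies lower in electronic energy and in free energy.

How often such an estimate holds was counted on some computed cases of the class; for further cases it may hold less often.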